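Question: what does the step below do at its reacting atoms, and how far does its computed barrier shift? In `[CH3:1][OH:5].c1cncc([C:2](C2CC2)=[O:4])c1>>[CH2:1]=[O:5].c1cncc([C@@H:2](C2CC2)[OH:4])c1`, a hydroxyl group sits on C1 of methanol, while C2, the carbonyl carbon of the ketone `[O:4]=[C:2](c1cccnc1)C1CC1`, carries a cyclopropyl ring and a pyridine ring. The step drawn here, read from left to right, is an uncatalysed transfer of two hydrogens from an alcohol to a carbonyl group. The pyridine ring is joined to C2 through a ring carbon, with one further ring carbon between that position and the ring nitrogen. The three-membered ring is joined to C2 through one of its carbons. In methanol `[CH3:1][OH:5]`, O5 carries H5, and C1 carries H1 beside two further hydrogens. O4 is the carbonyl oxygen, doubly bonded to C2. H1 passes from C1 to C2: H1-C1 breaks and H1-C2 forms. H5 passes from O5 to O4: O5-H5 breaks and H5-O4 forms. C1-O5 rises to a double bond. C2-O4 drops to a single bond. The products are formaldehyde `C=O` and the alcohol `[OH:4][C@@H:2](c1cccnc1)C1CC1`, in which C2 is drawn as a stereocentre of one defined configuration. Nothing was optimised in a solvent model: the gas-phase geometries are kept, and the energy in such a model is computed on them as they are; one level serves throughout, B3LYP-D3(BJ)/def2-SVP, and the energies are electronic; barriers are heights above the separated molecules. From the gas phase to a conductor-like polarizable continuum model of toluene this step's barrier goes from 25.4 kcal/mol to 26.8 kcal/mol: the change of medium shifts the barrier by +1.4 kcal/mol. With 249 steps of this class counted, the barrier shifts by a median of +1.4 kcal/mol, in eight of ten steps by +1.0 kcal/mol to +1.7 kcal/mol; this step is one of the counted; it lies within that span. Where a further step of this class comes in, the barrier in the gas phase plus 1.4 kcal/mol serves as the estimate of the one in the conductor-like model of toluene; the margin on that is 0.4 kcal/mol, the span's greatest distance from the median; the margin tells how well the one medium's barrier can stand in for the other's, nothing on the continuum model's accuracy. For the step at hand, 25.4 kcal/mol plus 1.4 kcal/mol gives 26.8 kcal/mol, the very value computed in the conductor-like model of toluene, to the tenth; the barrier in the gas phase, left as it is, lies 1.4 kcal/mol from the value computed in the conductor-like model of toluene. On the same geometries the more reliable ωB97M-V/def2-TZVP gives this step a gas-phase barrier of 34.2 kcal/mol.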